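Which groups sit at the reacting atoms in `O=[C:1]=[N:9]C(O)O.C=[CH2:7]>>C=[CH:7][C:1](=O)[NH:9]C(O)O`? One molecule is an isocyanate whose carbon, C1, bears a doubly bonded oxygen and a double bond to N9, and N9 carries a carbon with two hydroxyl groups and one hydrogen. The other molecule is ethene: C7 bears H7, a second hydrogen and a double bond to a methylene end.

The steps of one class all share one pattern of changing bonds between the same elements; in this step a carbon-carbon bond forms, a hydrogen-nitrogen bond forms, a carbon-hydrogen bond breaks and a carbon-nitrogen double bond becomes a single bond; the members are steps that start from two molecules, taken from a public data set and computed anew. Of a structure only the changing bonds, and which of them have an atom in common, decide on membership; 10 non-hydrogen atoms is the largest member's size.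

Which bonds change, and between which atoms? C1-C7 forms, joining the isocyanate carbon to a carbon of ethene. C7-H7 breaks, and N9-H7 forms in the same step. N9-C1 drops to a single bond.

What do the reacting atoms make at the saddle point? There C1, C7, H7 and N9 form a ring of four atoms, with C1 joined to C7, C7 to H7, the former H7 to N9, and N9 to C1.

What is new in the product, `C=[CH:7][C:1](=O)[NH:9]C(O)O`? It is an amide: C1 bears the oxygen, N9 and a vinyl group attached through C7, and N9 bears the former H7 beside its carbon with the two hydroxyl groups.

B3LYP-D3(BJ)/def2-SVP for energies, geometries and harmonic frequencies alike, ideal gases at 298.15 K and 1 atm each; in this class two molecules meet at the saddle point, and barriers count from the separated molecules. The Gibbs free energy of activation is the electronic barrier plus the changes in zero-point energy and thermal enthalpy, plus the entropy term, which is minus the temperature times the change in entropy. The electronic barrier of this step, 55.8 kcal/mol, becomes 66.1 kcal/mol in free energy: the correction amounts to +10.3 kcal/mol. The entropy term alone comes to +12.4 kcal/mol: at the saddle point two molecules move as one unit, and free motion has turned into vibration. 75 steps of the class are counted: their median correction is +9.0 kcal/mol, and four of five run from +7.4 kcal/mol to +11.2 kcal/mol; this step's correction lies inside that range. To estimate a further step of this class, add 9.0 kcal/mol to its electronic barrier and expect to be within 2.2 kcal/mol, as for at least four in five counted steps. For this step the sum is 64.8 kcal/mol, the computed barrier 66.1 kcal/mol: a gap of 1.3 kcal/mol, inside the margin.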